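What can be read off the structures as drawn? Both reactions start from `[CH:2]#[N+:9][CH2-:4]`; its partner is `[CH2:3]=[C:7](C)C=O` in the formyl member and `[CH2:3]=[C:7](C)C(=O)N(C)C` in the dimethylcarbamoyl member. In each alkene, C3 is a bare methylene end, and C7 carries a methyl group and the group that varies. Two bonds form, C2-C3 and C4-C7, C2-N9 drops to a double bond, and C3-C7 drops to a single bond. The drawn product `C[C@@]1(C=O)CC=NC1` has a five-membered ring. The one change sits directly on an atom that gains a bond.

What should that change do to the barrier? The forecaster reasoned that the barrier would depend mainly on how strongly the carbonyl group pulls electron density out of the double bond. It argued that the formyl group would be the stronger acceptor because the amide nitrogen would give its lone pair to the carbonyl. The forecaster expected the dimethylcarbamoyl group to stand in the way of C4 as it approaches C7. It concluded that the formyl member should have the lower barrier, and it guessed a figure for the gap.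

Barriers are counted from the separated molecules; unless something else is named they are given in electronic energy, in the gas phase, at ωB97M-V/def2-TZVP//B3LYP-D3(BJ)/def2-SVP. The blind forecast that the formyl member would have the lower barrier holds: the barrier in electronic energy above the separated molecules at ωB97M-V/def2-TZVP//B3LYP-D3(BJ)/def2-SVP in the gas phase for the formyl member, 2.7 kcal/mol, is lower than that for the dimethylcarbamoyl member, 6.3 kcal/mol. As for the size of the gap, the blind forecast of 4.0 kcal/mol for the gap by which the formyl member would lie below the other, both barriers taken in electronic energy above the separated molecules at ωB97M-V/def2-TZVP//B3LYP-D3(BJ)/def2-SVP in the gas phase, came out 0.4 kcal/mol too large, which counts as a hit. The barrier in electronic energy above the separated molecules at ωB97M-V/def2-TZVP//B3LYP-D3(BJ)/def2-SVP in the gas phase of the dimethylcarbamoyl member lies 3.6 kcal/mol above that of the formyl member.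

What has to be known about the transition states themselves? The charges are IAO charges and the bond orders are of Wiberg's kind, in the IAO basis, at B3LYP-D3(BJ)/def2-SVP. The bond to ask about next is C4-C7, on the atom that carries the varied group. The share of its change in bond order that C4-C7 has made at the transition state of the formyl member, 14%, is smaller than that at the transition state of the dimethylcarbamoyl member, 22%. What of the other forming bond, and of the charges on the reacting carbons? The two members are about the same in the share of its change in bond order that C2-C3 has made, the charge on C2, the charge on C4 and the charge on C7, all at the transition state. C3 remains to be looked at: the formyl member shows a charge of -0.25 e on C3 at the transition state of the formyl member, and the dimethylcarbamoyl member shows a charge of -0.27 e on C3 at the transition state of the dimethylcarbamoyl member. How far along the path do these saddle points stand? The transition state is early in both members.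

And where does the step end? The reaction energy in electronic energy between the separate, relaxed molecules of the two sides at ωB97M-V/def2-TZVP//B3LYP-D3(BJ)/def2-SVP in the gas phase for the dimethylcarbamoyl member, -74.3 kcal/mol, is lower than that for the formyl member, -72.7 kcal/mol. One check remains: what does the level used for the geometries give for the two barriers? There, the barrier in electronic energy above the separated molecules at B3LYP-D3(BJ)/def2-SVP in the gas phase for the formyl member, -0.7 kcal/mol, is lower than that for the dimethylcarbamoyl member, 3.6 kcal/mol.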